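The bonds to account for are those of `C/[N+:3]([O-:1])=[CH:7]/C#N.C[C:6](C)=[N:9]C1CC1>>C[N:3]1[O:1][C:6](C)(C)[N:9](C2CC2)[C@H:7]1C#N`: C7-N9 and O1-C6 form, and none is drawn as breaking. As drawn, from left to right, this step is a 1,3-dipolar cycloaddition of a nitrone to an imine. In the drawn reactants, C7 carries the cyano group and a hydrogen, N3 carries a methyl group and O1, C6 carries two methyl groups, and N9 carries the cyclopropyl group. The formal charges stand on N3 and O1 in the reactant and are gone in the product. C7-N3 drops to a single bond. N9-C6 drops to a single bond. The new ring of the product has five atoms: N3, O1, C6, N9 and C7. The saddle point at issue is the endo one, with the cyclopropyl group on N9 pointing to the side of N3. How high does this saddle point lie? How far does that height move from one level of theory to another, and what does a continuum solvent do to it? Where does the step end?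

What follows is electronic energy at ωB97M-V/def2-TZVP on geometries from B3LYP-D3(BJ)/def2-SVP in the gas phase, with each barrier counted from the separated molecules, wherever nothing else is named. On that footing, the calculation assigns the saddle point a barrier that comes to 13.6 kcal/mol in electronic energy above the separated molecules at ωB97M-V/def2-TZVP//B3LYP-D3(BJ)/def2-SVP in the gas phase. The same structures are now taken to other levels of theory, with every atom left in its place. The barrier in electronic energy above the separated molecules in the gas phase, always with the saddle point and the minima on both sides as optimised at B3LYP-D3(BJ)/def2-SVP, comes to 10.9 kcal/mol at B3LYP-D3(BJ)/def2-SVP, 11.4 kcal/mol at M06-2X/6-31G(d), 15.5 kcal/mol at M06-2X/def2-TZVP, 9.8 kcal/mol at PBE0-D3(BJ)/def2-SVP and 13.6 kcal/mol at ωB97M-V/def2-TZVP. Three comparisons start from the level that optimised the structures. In the first, from B3LYP-D3(BJ)/def2-SVP to M06-2X/6-31G(d)//B3LYP-D3(BJ)/def2-SVP the barrier, counted from the separated molecules, moves by 0.5 kcal/mol: the two values count as about the same; both barriers are in electronic energy in the gas phase. In the second, from B3LYP-D3(BJ)/def2-SVP to M06-2X/def2-TZVP//B3LYP-D3(BJ)/def2-SVP the barrier, counted from the separated molecules, rises by 4.6 kcal/mol; both barriers are in electronic energy in the gas phase. In the third, from B3LYP-D3(BJ)/def2-SVP to PBE0-D3(BJ)/def2-SVP//B3LYP-D3(BJ)/def2-SVP the barrier, counted from the separated molecules, falls by 1.1 kcal/mol; both barriers are in electronic energy in the gas phase.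

Continuum models of a solvent come last. Going from the gas phase to a conductor-like polarizable continuum model of toluene at B3LYP-D3(BJ)/def2-SVP, in electronic energy, raises the barrier, counted from the separated molecules, by 2.3 kcal/mol, and going from the gas phase to the SMD (solvation model based on density) continuum model of toluene at B3LYP-D3(BJ)/def2-SVP, in electronic energy, raises the barrier, counted from the separated molecules, by 3.4 kcal/mol. For the second solvent, going from the gas phase to a conductor-like polarizable continuum model of acetonitrile at B3LYP-D3(BJ)/def2-SVP, in electronic energy, raises the barrier, counted from the separated molecules, by 4.2 kcal/mol, and going from the gas phase to the SMD (solvation model based on density) continuum model of acetonitrile at B3LYP-D3(BJ)/def2-SVP, in electronic energy, raises the barrier, counted from the separated molecules, by 4.8 kcal/mol.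

The path leads on to the ring as drawn. The path shows a reaction energy of -8.2 kcal/mol in electronic energy between the minima at the two ends of the path at B3LYP-D3(BJ)/def2-SVP in the gas phase. The step has a reaction energy of -16.8 kcal/mol in electronic energy between the minima at the two ends of the path at ωB97M-V/def2-TZVP//B3LYP-D3(BJ)/def2-SVP in the gas phase.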